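Trace the reaction `C/[N+:9]([O-:6])=[CH:2]/C1CC1.C/[CH:1]=[CH:5]\OC(F)(F)F>>C[N:9]1[O:6][C@H:1](C)[C@H:5](OC(F)(F)F)[C@H:2]1C1CC1` along its path from the reactant end to the product end, and state how high its barrier is.

Two bonds have to be made, C2-C5 and O6-C1, and none has to be broken. C2-N9 drops to a single bond, and C5-C1 drops to a single bond. As drawn, from left to right, this step is a 1,3-dipolar cycloaddition of a nitrone to an alkene.

The nitrone is `C/[N+:9]([O-:6])=[CH:2]/C1CC1`. N9 carries a methyl group and the formal plus charge, O6 carries the formal minus charge, and C2 carries one hydrogen and a cyclopropyl ring. The alkene is `C/[CH:1]=[CH:5]\OC(F)(F)F`. C1 carries a methyl group, C5 carries a trifluoromethoxy group, and each of these two carbons has one hydrogen. N9 stands between O6 and C2, and C5 is joined to C1, so pairing C2 with C5 and O6 with C1 closes a ring.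

The product is `C[N:9]1[O:6][C@H:1](C)[C@H:5](OC(F)(F)F)[C@H:2]1C1CC1`, with a five-membered ring that runs from N9 through O6, C1, C5 and C2 and back to N9. N9 and O6 carry no formal charge there. The methyl groups stay on N9 and C1, the cyclopropyl ring stays on C2, and the trifluoromethoxy group stays on C5. The transition state computed here is endo, and its reacting atoms form a ring of five atoms.

The charges are IAO charges and the bond orders are of Wiberg's kind, in the IAO basis. Unless something else is named, barriers are counted from the complex of the two partners and given in electronic energy, in the gas phase, at B3LYP-D3(BJ)/def2-SVP. The path runs in one stage.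

On the computed path, the pairs to watch are C2-C5 and O6-C1: at 1% of the stretch of the path in which the bonds change, the electronic energy at B3LYP-D3(BJ)/def2-SVP in the gas phase is 8.4 kcal/mol above the complex of the two partners, with C2-C5 at 2.67 Å (bond order 0.05), O6-C1 at 2.55 Å (0.06).

Where does the transition state lie? The transition state comes at 50% of the stretch of the path in which the bonds change. How far have the bond changes come there? Judged by how far the bond changes have come, the transition state is early. What stands at C2-C5 and O6-C1 in the transition state? At 50% of the stretch of the path in which the bonds change, the electronic energy at B3LYP-D3(BJ)/def2-SVP in the gas phase is 19.8 kcal/mol above the complex of the two partners, with C2-C5 at 2.14 Å (bond order 0.39), O6-C1 at 2.09 Å (0.36).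

How high is the barrier? The calculation gives a barrier of 19.8 kcal/mol at B3LYP-D3(BJ)/def2-SVP in the gas phase, in electronic energy, above the complex of the two partners. Beside it stands a barrier of 22.0 kcal/mol at ωB97M-V/def2-TZVP//B3LYP-D3(BJ)/def2-SVP in the gas phase, in electronic energy, above the complex of the two partners.

Then look again at C2-C5 and O6-C1: at 96% of the stretch of the path in which the bonds change, the electronic energy at B3LYP-D3(BJ)/def2-SVP in the gas phase is 8.1 kcal/mol below the complex of the two partners, with C2-C5 at 1.64 Å (bond order 0.91), O6-C1 at 1.61 Å (0.84).

From the point at 96% of that stretch the energy has 10.4 kcal/mol yet to fall to the minimum at the product end of the path. For the step, the optimised minima give a reaction energy of -18.5 kcal/mol at B3LYP-D3(BJ)/def2-SVP in the gas phase, in electronic energy, between the minima at the two ends of the path.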